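Which number should I quote as the barrier of this step, when one saddle point seems to carry several?

Look first at what sits around the reacting atoms in `CS[C:3](=[S:2])[O:7][CH2:5][CH2:6]O[Si](C)(C)C>>CS[C:3]([SH:2])=[O:7].C[Si](C)(C)O[CH:6]=[CH2:5]`. C3 carries a methylthio group, the thiocarbonyl sulfur S2 and the oxygen O7. O7 leads to the methylene carbon C5, and C5 is joined to C6, which bears the trimethylsiloxy group and H6. Comparing the two sides, H6-S2 forms, H6-C6 breaks and C5-O7 breaks. C6-C5 rises to a double bond, O7-C3 rises to a double bond, and C3-S2 drops to a single bond. At the transition state the reacting atoms form a ring of six atoms.

The step drawn here, read from left to right, is a Chugaev elimination.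

Before any energy, consider what one might guess from the drawing alone. The forecaster reasoned that the barrier should be set by breaking a carbon-hydrogen bond and a carbon-oxygen bond at once, and it thought the new carbonyl and the new carbon-carbon double bond should repay part of that cost. The forecaster expected the siloxy oxygen to help somewhat by stabilizing partial positive character at C6, which should put the barrier a little under that of a plain alkyl analogue, but that premise is probably mistaken, since in a Chugaev elimination positive character normally builds at the carbon that loses the oxygen, here C5. On the reaction energy the forecaster reasoned that trading the carbon-sulfur double bond and a carbon-oxygen single bond for a carbon-oxygen double bond and a sulfur-hydrogen bond should pay off, and it expected the strong carbonyl to make the step exothermic.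

Now to the energies. What follows is electronic energy at ωB97M-V/def2-TZVP on geometries from B3LYP-D3(BJ)/def2-SVP in the gas phase wherever nothing else is named, with each barrier counted from the reactant at its lowest located minimum. The calculation gives the step a barrier of 45.9 kcal/mol in electronic energy above the reactant at its lowest located minimum at ωB97M-V/def2-TZVP//B3LYP-D3(BJ)/def2-SVP in the gas phase. The blind forecast of 35.0 kcal/mol for the barrier in electronic energy above the reactant at its lowest located minimum at ωB97M-V/def2-TZVP//B3LYP-D3(BJ)/def2-SVP in the gas phase was 10.9 kcal/mol too low.

So that is your first number, and the others come one kind of energy at a time. Next stands a barrier of 41.4 kcal/mol in electronic energy with zero-point energy above the reactant at its lowest located minimum at ωB97M-V/def2-TZVP//B3LYP-D3(BJ)/def2-SVP in the gas phase. Enthalpy comes in with a barrier of 41.5 kcal/mol in enthalpy above the reactant at its lowest located minimum at ωB97M-V/def2-TZVP//B3LYP-D3(BJ)/def2-SVP in the gas phase. For free energy the step has a barrier of 41.0 kcal/mol in free energy (harmonic, 1 atm) above the reactant at its lowest located minimum at ωB97M-V/def2-TZVP//B3LYP-D3(BJ)/def2-SVP in the gas phase. The other standard state gives a barrier of 41.0 kcal/mol in free energy (harmonic, 1 M) above the reactant at its lowest located minimum at ωB97M-V/def2-TZVP//B3LYP-D3(BJ)/def2-SVP in the gas phase.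

The treatment of low modes after Grimme gives each vibration an entropy between that of a harmonic oscillator and that of a free rotor, closer to the rotor the softer the vibration, while zero-point energy and enthalpy stay harmonic. With that treatment the step has a barrier of 41.2 kcal/mol in free energy (low modes after Grimme, 1 atm) above the reactant at its lowest located minimum at ωB97M-V/def2-TZVP//B3LYP-D3(BJ)/def2-SVP in the gas phase. Its companion at the other standard state is a barrier of 41.2 kcal/mol in free energy (low modes after Grimme, 1 M) above the reactant at its lowest located minimum at ωB97M-V/def2-TZVP//B3LYP-D3(BJ)/def2-SVP in the gas phase.

You should also ask where the count begins. The minimum at the reactant end of the path is a starting point of its own, and from there the step has a barrier of 46.2 kcal/mol in electronic energy above the minimum at the reactant end of the path at ωB97M-V/def2-TZVP//B3LYP-D3(BJ)/def2-SVP in the gas phase.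

Last comes where the step leads. The path shows a reaction energy of 1.2 kcal/mol in electronic energy between the minima at the two ends of the path at ωB97M-V/def2-TZVP//B3LYP-D3(BJ)/def2-SVP in the gas phase. The same path shows a reaction energy of -1.1 kcal/mol in electronic energy between the minima at the two ends of the path at B3LYP-D3(BJ)/def2-SVP in the gas phase. The step shows a reaction energy of 6.7 kcal/mol in electronic energy between the separate, relaxed molecules of the two sides at ωB97M-V/def2-TZVP//B3LYP-D3(BJ)/def2-SVP in the gas phase. The blind forecast of -10.0 kcal/mol for the reaction energy in electronic energy between the separate, relaxed molecules of the two sides at ωB97M-V/def2-TZVP//B3LYP-D3(BJ)/def2-SVP in the gas phase was 16.7 kcal/mol too low.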